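`CC(=O)[N-:7]/[N+:4](C)=[N:9]/C.C[C:2](CC#N)=[CH2:8]`

The bonds to make are N9-C8 and N7-C2, in the reaction `CC(=O)[N-:7]/[N+:4](C)=[N:9]/C.C[C:2](CC#N)=[CH2:8]>>CC(=O)[N:7]1[N:4](C)[N:9](C)[CH2:8][C@:2]1(C)CC#N`. Nothing has to be cut outright: two bonds form, N9-N4 drops to a single bond, and C8-C2 drops to a single bond.

Take the structures one at a time. One partner is `C/[N:9]=[N+:4](\C)[N-:7]C(C)=O`. Reading along it, an acetyl group sits on N7, and N7 carries the formal minus charge. N7 is bonded to N4, which carries a methyl group and the formal plus charge. N4 is double-bonded to N9, and N9 carries another methyl group. So this partner is a chain of three nitrogens, and its two ends, N7 and N9, are the atoms that take the new bonds.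

The other partner is `[CH2:8]=[C:2](C)CC#N`, an alkene with a methylene end, C8, and a substituted end, C2. C2 bears a methyl group and a cyanomethyl group. The cyano group is joined to C2 through a methylene carbon, and none of its bonds is among those that change.

Now pair up the ends. N9, with its methyl group, goes to the methylene end C8. N7, with its acetyl group, goes to C2. The product is `CC(=O)[N:7]1[N:4](C)[N:9](C)[CH2:8][C@:2]1(C)CC#N`, a saturated ring of five atoms that runs N7, N4, N9, C8, C2 and back to N7. The drawn product has lost both formal charges, and C2 is now a stereocentre carrying N7, C8, the methyl group and the cyanomethyl group.

Between the two ends of this reaction stands one saddle point, where the reacting atoms form a ring of five atoms and the shape is exo. How high is it?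

Energies are electronic, at B3LYP-D3(BJ)/def2-SVP; the barrier is counted from the complex of the two partners; each number in a solvent rests on single points at the gas-phase geometries and is set against the gas phase; 0.5 kcal/mol or less counts as about the same.

The calculation gives this ring closure a barrier of 10.8 kcal/mol in the gas phase.

The conductor-like model raises the barrier by 2.2 kcal/mol in acetonitrile and raises it by 1.2 kcal/mol in toluene.

SMD raises the barrier by 2.4 kcal/mol in acetonitrile and raises it by 0.7 kcal/mol in toluene.

The conductor-like model and SMD lie within 0.5 kcal/mol of each other in the barrier, for each solvent.

By charge is meant the IAO charge.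

The labelled atoms are the nitrogens N7, N4 and N9 of the chain and the alkene carbons C8 and C2; at them N9-C8 and N7-C2 form, N9-N4 and C8-C2 are the drawn double bonds that become single, and N4-N7 is drawn as a single bond on both sides.

At the transition state the labelled atoms bear 0.20 e less charge, signs aside, than at the reactant end of the path.

Take 100 steps computed alike whose labelled atoms bear over 0.10 e less charge, signs aside, at the transition state: acetonitrile in the conductor-like model lowers the barrier in 31 of them, leaves it about the same in 35 and raises it in 34; this step is among the 34 with the higher barrier; in SMD acetonitrile raises this step's barrier.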